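Two new bonds have to form between the diene `Br/[CH:3]=[CH:9]/[CH:4]=[CH2:6]` and the alkene `NC(=O)[CH:1]=[CH2:7]`: either C6-C7 and C3-C1, or C6-C1 and C3-C7. In either case C6-C4, C9-C3 and C1-C7 drop to a single bond, and C4-C9 rises to a double bond.

Bromine stands on C3 and the amide group on C1. The pairing C3-C1 puts these two substituents on neighbouring ring carbons: this is the ortho connectivity, with the products `NC(=O)[C@H:1]1[CH2:7][CH2:6][CH:4]=[CH:9][C@H:3]1Br` (endo) and `NC(=O)[C@H:1]1[CH2:7][CH2:6][CH:4]=[CH:9][C@@H:3]1Br` (exo). The pairing C3-C7 leaves C7 between the two substituted carbons: this is the meta connectivity, with the products `NC(=O)[C@H]1CC=C[C@@H](Br)C1` (endo) and `NC(=O)[C@H]1CC=C[C@H](Br)C1` (exo). Every one of these products holds a six-membered ring. Within one connectivity the endo and exo products are stereoisomers, and the paths go by those names. Four paths thus lead away from one pair of molecules. How far has each come at its transition state, how high is each barrier, and does any one path stand apart?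

How far have the new bonds come when each path reaches its saddle point? There the reacting atoms of every path form a ring of six atoms, and in every path the amide carbonyl group is s-cis to the reacting C1-C7 double bond. The bond orders are of Wiberg's kind, in the IAO basis and the charges are IAO charges, at B3LYP-D3(BJ)/def2-SVP. Start with the endo ortho path, where C6-C7 and C3-C1 are the bonds in question: on average the two forming bonds stand at 35% of their change in bond order at the transition state of the endo ortho path, and C6-C7 is further along than C3-C1 at the transition state of the endo ortho path. The endo meta path makes C6-C1 and C3-C7, and here on average the two forming bonds stand at 35% of their change in bond order at the transition state of the endo meta path. The exo ortho path returns to C6-C7 and C3-C1: on average the two forming bonds stand at 35% of their change in bond order at the transition state of the exo ortho path. The exo meta path, with C6-C1 and C3-C7 once again, completes the four: on average the two forming bonds stand at 35% of their change in bond order at the transition state of the exo meta path. Where do these structures stand on the way from reactants to products? The transition state is early in all four paths.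

How high is each transition state? Barriers are counted from the separated molecules; unless something else is named they are given in electronic energy, in the gas phase, at ωB97M-V/def2-TZVP//B3LYP-D3(BJ)/def2-SVP. The calculation comes to a barrier on the endo ortho path of 16.0 kcal/mol in electronic energy above the separated molecules at ωB97M-V/def2-TZVP//B3LYP-D3(BJ)/def2-SVP in the gas phase. Its meta partner has a barrier on the endo meta path of 17.6 kcal/mol in electronic energy above the separated molecules at ωB97M-V/def2-TZVP//B3LYP-D3(BJ)/def2-SVP in the gas phase. The third path shows a barrier on the exo ortho path of 15.5 kcal/mol in electronic energy above the separated molecules at ωB97M-V/def2-TZVP//B3LYP-D3(BJ)/def2-SVP in the gas phase. The fourth has a barrier on the exo meta path of 16.9 kcal/mol in electronic energy above the separated molecules at ωB97M-V/def2-TZVP//B3LYP-D3(BJ)/def2-SVP in the gas phase.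

What separates the two ortho paths? The barrier in electronic energy above the separated molecules at ωB97M-V/def2-TZVP//B3LYP-D3(BJ)/def2-SVP in the gas phase of the exo ortho path and that of the endo ortho path lie 0.5 kcal/mol apart, which counts as about the same, and the exo ortho path and the endo ortho path lie too close to name a winner. Across all four paths the calculation shows a range of 2.1 kcal/mol between the lowest and the highest value of the barrier in electronic energy above the separated molecules at ωB97M-V/def2-TZVP//B3LYP-D3(BJ)/def2-SVP in the gas phase in the series.

And the other pairs? The two exo paths make different bonds. From the exo meta path to the exo ortho path the barrier in electronic energy above the separated molecules at ωB97M-V/def2-TZVP//B3LYP-D3(BJ)/def2-SVP in the gas phase goes down by 1.4 kcal/mol, from 16.9 kcal/mol to 15.5 kcal/mol. The exo ortho path can also be set beside the endo meta path, which differs from it in name and in bonds. From the endo meta path to the exo ortho path the barrier in electronic energy above the separated molecules at ωB97M-V/def2-TZVP//B3LYP-D3(BJ)/def2-SVP in the gas phase goes down by 2.1 kcal/mol, from 17.6 kcal/mol to 15.5 kcal/mol. A further pair differs in both respects as well. The barrier in electronic energy above the separated molecules at ωB97M-V/def2-TZVP//B3LYP-D3(BJ)/def2-SVP in the gas phase on the endo ortho path, 16.0 kcal/mol, and that on the exo meta path, 16.9 kcal/mol, are about the same. The two meta paths share their bonds and differ in name. The barrier in electronic energy above the separated molecules at ωB97M-V/def2-TZVP//B3LYP-D3(BJ)/def2-SVP in the gas phase on the exo meta path, 16.9 kcal/mol, and that on the endo meta path, 17.6 kcal/mol, are about the same.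

What do the transition states show about the balance between the two new bonds? In rising order of the synchronicity at the transition state: the endo ortho path, 0.76, and the exo ortho path, 0.76, about the same; the exo meta path, 0.87, and the endo meta path, 0.88, about the same.

And the charges on the carbons that carry the substituents? The carbon bearing bromine comes to C3 with a charge of -0.20 e at the transition state of the endo ortho path and C3 with a charge of -0.19 e at the transition state of the exo ortho path. The optimised meta structures have C3 with a charge of -0.17 e at the transition state of the endo meta path and C3 with a charge of -0.17 e at the transition state of the exo meta path. The carbon bearing the amide group shows C1 with a charge of -0.19 e at the transition state of the endo ortho path and C1 with a charge of -0.20 e at the transition state of the exo ortho path. In the meta structures it carries C1 with a charge of -0.20 e at the transition state of the endo meta path and C1 with a charge of -0.20 e at the transition state of the exo meta path.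

How do the four products stand against the separated molecules? The endo ortho product comes to a reaction energy of -48.7 kcal/mol in electronic energy between the separate, relaxed molecules of the two sides at ωB97M-V/def2-TZVP//B3LYP-D3(BJ)/def2-SVP in the gas phase on the endo ortho path. Its meta partner has a reaction energy of -47.0 kcal/mol in electronic energy between the separate, relaxed molecules of the two sides at ωB97M-V/def2-TZVP//B3LYP-D3(BJ)/def2-SVP in the gas phase on the endo meta path. The exo ortho product shows a reaction energy of -49.6 kcal/mol in electronic energy between the separate, relaxed molecules of the two sides at ωB97M-V/def2-TZVP//B3LYP-D3(BJ)/def2-SVP in the gas phase on the exo ortho path. The computed value for the exo meta product is a reaction energy of -50.4 kcal/mol in electronic energy between the separate, relaxed molecules of the two sides at ωB97M-V/def2-TZVP//B3LYP-D3(BJ)/def2-SVP in the gas phase on the exo meta path.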